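A: Start with `[H]/N=[C:6](/C)[O:4][C:8](=C)[O:2]C`. C6 carries a methyl group, a double bond to a nitrogen that bears one hydrogen, and the oxygen O4. O4 bridges to C8. C8 has a double bond to a terminal methylene and holds the second oxygen, O2, which bears a methyl group.

B: And the products?

A: `[H]/N=[C:6](/C)[O:2]C` and `C=[C:8]=[O:4]`. The bond C6-O2 forms, C6-O4 breaks, C8-O2 breaks. O4 stays on C8 and leaves with it. The reacting atoms C6, O4, C8 and O2 form a ring of four atoms at the transition state.

B: What would one expect from the drawing alone?

A: The forecaster reasoned that a ring of this size should make the barrier higher than that of a six-centred rearrangement. It thought that O2 shares its lone pair with the vinyl carbon and should therefore attack only moderately well. To the forecaster C6 was electrophilic but blunted by its conjugation with nitrogen and oxygen.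

B: And the sequence?

A: The forecaster pictured O2 closing on C6 at the outset, giving a carbon that would hold both oxygens. It expected C6-O4 to stretch next, and it reasoned that the charges on O4 and O2 would then drive the rupture of C8-O2. So C6-O4 should change before C8-O2. The forecaster expected a central transition state. The forecaster expected that the path would run in two stages.

B: Then let us walk the path. What are the conventions?

A: For the energies, what follows is electronic energy at B3LYP-D3(BJ)/def2-SVP in the gas phase wherever nothing else is named, with each barrier counted from the minimum at the reactant end of the path. For the bonds, bond orders are Wiberg bond orders in the IAO basis.

B: Where do the three bonds of the ring stand at the top?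

A: Looking at both oxygens around C6, at 51% of the stretch of the path in which the bonds change the electronic energy at B3LYP-D3(BJ)/def2-SVP in the gas phase is 49.5 kcal/mol above the minimum at the reactant end of the path, with C6-O2 at 1.77 Å (bond order 0.46), C6-O4 at 2.09 Å (0.22), C8-O2 at 1.51 Å (0.74).

B: Is that point the saddle?

A: Yes, the transition state comes at 51% of the stretch of the path in which the bonds change. The blind forecast that the transition state would be central holds: judged by how far the bond changes have come, the transition state is central.

B: Which of the two bonds at C6 has moved further there?

A: C6-O4 is further along than C6-O2 at the transition state. So the forecast that O2 would close on C6 before C6-O4 stretched does not hold.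

B: How high is the top, then?

A: The path has a 49.5 kcal/mol barrier in electronic energy above the minimum at the reactant end of the path at B3LYP-D3(BJ)/def2-SVP in the gas phase. A single point on the same geometry yields a 50.5 kcal/mol barrier in electronic energy above the minimum at the reactant end of the path at ωB97M-V/def2-TZVP//B3LYP-D3(BJ)/def2-SVP in the gas phase.

B: And against the estimate?

A: On the height, the blind forecast of 38.0 kcal/mol for the barrier in electronic energy above the minimum at the reactant end of the path at B3LYP-D3(BJ)/def2-SVP in the gas phase lies 11.5 kcal/mol under the calculated value.

B: Now the two breaking bonds. Where along the stretch does each pass its midpoint?

A: For the bond to O4, C6-O4 is half changed at 34% of the stretch of the path in which the bonds change. For the other, C8-O2 is half changed at 64% of that stretch.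

B: That speaks to the sequence.

A: As for that sequence, the blind forecast that C6-O4 would change before C8-O2 along the path holds: along the path C6-O4 changes before C8-O2.

B: Does the path pause anywhere between closing and fragmenting?

A: The forecast that the path would run in two stages does not hold: the path runs in one stage.

B: Last, look at the product end. How far apart are the two fragments, and what remains between C8 and O2?

A: Close to the end of the stretch, at 98% of the stretch of the path in which the bonds change the electronic energy at B3LYP-D3(BJ)/def2-SVP in the gas phase is 20.4 kcal/mol above the minimum at the reactant end of the path, with C6-O2 at 1.40 Å (bond order 0.95), C6-O4 at 2.55 Å (0.01), C8-O2 at 2.20 Å (0.10).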